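The forecaster could see the structures, the bonds that change, the level and the medium, and it could see no number from the calculation. The step as drawn is `CO[C:4](C[CH:7](C)[CH2:3][OH:9])=[O:5]>>CO[C:4]1([OH:5])C[CH:7]1C.[O:9]=[CH2:3]`. In the reactant, C7 carries a methyl group and is bonded to C3, which bears the hydroxyl group O9-H9. A methylene links C7 to the ester carbon C4, which holds the carbonyl oxygen O5 and a methoxy group. Two bonds form: C7-C4 closes a three-membered ring of C7, the methylene and C4, and O5-H9 gives C4 a hydroxyl group. Two bonds break: C7-C3 and O9-H9. C3-O9 rises to a double bond and leaves as formaldehyde, while C4-O5 drops to a single bond. The reacting atoms C7, C3, O9, H9, O5 and C4 form a ring of six atoms at the transition state.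

The forecaster reasoned that closing a three-membered ring would make this step far more demanding than an ordinary cyclic fragmentation. The forecaster argued that C4 would lose its conjugation with the methoxy group on becoming tetrahedral. The forecaster reasoned that C7-C3 would be a plain carbon-carbon cleavage with little radical stabilisation at C7. The forecaster judged the step to be clearly uphill. The forecaster inferred that the transition state would be late, with the hydrogen well on its way to O5 and C7-C3 largely gone. The forecaster expected a barrier in the range of a difficult pericyclic fragmentation. The forecaster expected O5-H9 to be fairly short at the transition state and O9-H9 to be stretched.

For the energies of the path, energies are given in electronic energy at ωB97M-V/def2-TZVP//B3LYP-D3(BJ)/def2-SVP in the gas phase, unless something else is named, and a barrier is counted from the minimum at the reactant end of the path. In the calculation, on the geometries optimised at B3LYP-D3(BJ)/def2-SVP, the saddle point's and those of the minima on both sides, the barrier in electronic energy above the minimum at the reactant end of the path in the gas phase comes to 73.1 kcal/mol at B3LYP-D3(BJ)/def2-SVP, 75.1 kcal/mol at M06-2X/def2-TZVP and 77.5 kcal/mol at ωB97M-V/def2-TZVP. The blind forecast of 60.0 kcal/mol for the barrier in electronic energy above the minimum at the reactant end of the path at ωB97M-V/def2-TZVP//B3LYP-D3(BJ)/def2-SVP in the gas phase came out 17.5 kcal/mol too low. The same path carries a reaction energy in electronic energy between the minima at the two ends of the path at ωB97M-V/def2-TZVP//B3LYP-D3(BJ)/def2-SVP in the gas phase that comes to 50.3 kcal/mol. The path has a single stage.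

The geometry comes next. Around the migrating hydrogen, the optimised structure has an O5-H9 distance of 1.06 Å at the transition state, set against an O5-H9 distance of 0.98 Å at the product end of the path. The blind forecast of 1.15 Å for O5-H9 at the transition state came out 0.09 Å too long, which counts as a hit. On the side of O9, the saddle point shows an O9-H9 distance of 1.40 Å, set against an O9-H9 distance of 0.97 Å at the reactant end of the path. The blind forecast of 1.30 Å for O9-H9 at the transition state came out 0.10 Å too short, which counts as a hit. In the carbon frame, the computed structure has a C7-C4 distance of 1.90 Å, beside a C7-C4 distance of 1.50 Å at the product end of the path. The other carbon-carbon bond shows a C7-C3 distance of 2.25 Å at the transition state, beside a C7-C3 distance of 1.54 Å at the reactant end of the path.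

The electronic structure of the same point gives a second reading. Bond orders are Wiberg bond orders in the IAO basis and charges are IAO charges, at B3LYP-D3(BJ)/def2-SVP. Of the two bonds that form, the bond order of O5-H9 at the transition state, 0.60, is larger than that of C7-C4, 0.47. Of the two that break, the bond order of O9-H9 at the transition state, 0.25, is smaller than that of C7-C3, 0.35. The two bonds between the heavy atoms of the carbonyl groups show C3-O9 with a bond order of 1.52 at the transition state and C4-O5 with a bond order of 1.21. In the charges, the calculation pairs C7 with a charge of -0.09 e at the reactant end of the path with C7 with a charge of -0.19 e at the transition state. At the other end of the carbon-carbon bond that breaks, C3 with a charge of -0.03 e at the reactant end of the path goes with C3 with a charge of 0.08 e at the transition state.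

How far has each bond come? C7-C4 stands at 49% of its change in bond order, and O5-H9 stands at 75% of its change in bond order. C7-C3 stands at 64% of its change in bond order, and O9-H9 stands at 76% of its change in bond order. At the transition state, C7-C4 is less advanced than O5-H9. The four forming and breaking bonds have made 66% of their change in bond order on average at the transition state, with a synchronicity of 0.90 at the transition state. The blind forecast that the transition state would be late holds: this is a late transition state.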